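In `C=C(N)[N+:8](N)([O-:6])[CH3:1]` the nitrogen N8 carries four substituents and a formal positive charge. These substituents are the methyl carbon C1, the oxide oxygen O6 with its formal negative charge, an amino group, and the substituted carbon of a vinyl unit that itself bears a further amino group. C1 and O6 are both attached to N8 and are not bonded to each other. In the product `C=C(N)[N:8](N)[O:6][CH3:1]` the methyl group stands on O6, N8 is neutral with three substituents, and the formal charges are gone. Reading one drawing against the other, C1-N8 breaks and C1-O6 forms, while the bond between N8 and O6 is drawn single on both sides. The amino group, the vinyl unit and its own amino group keep their places throughout.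

The saddle point for this methyl shift, and the minima on both sides of it, were optimised at B3LYP-D3(BJ)/def2-SVP in the gas phase. Every other level discussed below is a single point on those same geometries. Two questions are open. How high is the barrier for moving the methyl group from nitrogen to oxygen at each level? By how much does each of the other levels differ from the level of the geometries?

A convention is needed before any energy is quoted: barriers are counted from the minimum at the reactant end of the path; unless something else is named they are given in electronic energy, in the gas phase, at B3LYP-D3(BJ)/def2-SVP. For the climb to the saddle point, the barrier in electronic energy above the minimum at the reactant end of the path in the gas phase, always with the saddle point and the minima on both sides as optimised at B3LYP-D3(BJ)/def2-SVP, comes to 59.0 kcal/mol at B3LYP-D3(BJ)/def2-SVP, 58.2 kcal/mol at B3LYP/def2-SVP, 63.2 kcal/mol at M06-2X/def2-TZVP and 61.1 kcal/mol at ωB97M-V/def2-TZVP.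

The reaction energies form a separate matter. At the level of the geometries the calculation returns a reaction energy of -12.7 kcal/mol in electronic energy between the minima at the two ends of the path at B3LYP-D3(BJ)/def2-SVP in the gas phase. With the dispersion term left out the result is a reaction energy of -14.6 kcal/mol in electronic energy between the minima at the two ends of the path at B3LYP/def2-SVP//B3LYP-D3(BJ)/def2-SVP in the gas phase. The next level yields a reaction energy of -10.1 kcal/mol in electronic energy between the minima at the two ends of the path at M06-2X/def2-TZVP//B3LYP-D3(BJ)/def2-SVP in the gas phase. The remaining level has a reaction energy of -10.1 kcal/mol in electronic energy between the minima at the two ends of the path at ωB97M-V/def2-TZVP//B3LYP-D3(BJ)/def2-SVP in the gas phase.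

What remains is the set of shifts in the barrier against the level of the geometries, taken in the same order. As for the dispersion correction, at B3LYP-D3(BJ)/def2-SVP, in electronic energy, the D3(BJ) dispersion term moves the barrier, counted from the minimum at the reactant end of the path, by 0.8 kcal/mol, which counts as about the same. For the second comparison, in electronic energy in the gas phase, the change from B3LYP-D3(BJ)/def2-SVP to M06-2X/def2-TZVP//B3LYP-D3(BJ)/def2-SVP raises the barrier, counted from the minimum at the reactant end of the path, by 4.3 kcal/mol. Finally, in electronic energy in the gas phase, the change from B3LYP-D3(BJ)/def2-SVP to ωB97M-V/def2-TZVP//B3LYP-D3(BJ)/def2-SVP raises the barrier, counted from the minimum at the reactant end of the path, by 2.1 kcal/mol.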